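`C=CC[N+:1](=[CH2:2])[O-:8].C1CC1[CH:9]=[CH2:6]`

Student: How high is the barrier of this cycloaddition, and how far does the answer depend on the level at which it is evaluated?

Tutor: Start with the bonds. C2-C6 forms and O8-C9 forms; these are the two new bonds that join `C=CC[N+](=C)[O-]` to `C=CC1CC1`. In the labelled drawing, `C=CC[N+:1](=[CH2:2])[O-:8].C1CC1[CH:9]=[CH2:6]>>C=CC[N:1]1[CH2:2][CH2:6][C@@H:9](C2CC2)[O:8]1`, C2 is the methylene carbon doubly bonded to N1, and O8 is the negatively charged oxygen on the same nitrogen. C6 is the methylene end of the alkene, and C9 is the alkene carbon that carries the cyclopropyl ring. C2-N1 drops to a single bond, and C6-C9 drops to a single bond as well. The formal charges on N1 and O8 are gone in `C=CC[N:1]1[CH2:2][CH2:6][C@@H:9](C2CC2)[O:8]1`, where O8 is bonded to the carbon bearing the cyclopropyl group. The allyl group on N1 keeps its own double bond throughout. At the saddle point the reacting atoms form a ring of five atoms, and its shape is endo.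

Now the energies need a convention. For everything below, the level is B3LYP-D3(BJ)/def2-SVP in the gas phase and the energies are given in electronic energy, unless something else is named; a barrier is counted from the separated molecules. That is also the level at which the saddle point and the minima on both sides were optimised; every other level is a single point on those geometries.

How high is the climb at the geometry's own level, and what comes back on ring closure? The calculation finds a barrier of 7.4 kcal/mol in electronic energy above the separated molecules at B3LYP-D3(BJ)/def2-SVP in the gas phase. For the whole step it yields a -31.9 kcal/mol reaction energy in electronic energy between the separate, relaxed molecules of the two sides at B3LYP-D3(BJ)/def2-SVP in the gas phase.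

What happens to these numbers with the other basis set? The single points give a barrier of 6.7 kcal/mol in electronic energy above the separated molecules at B3LYP-D3(BJ)/6-31G(d)//B3LYP-D3(BJ)/def2-SVP in the gas phase, along with a -34.4 kcal/mol reaction energy in electronic energy between the separate, relaxed molecules of the two sides at B3LYP-D3(BJ)/6-31G(d)//B3LYP-D3(BJ)/def2-SVP in the gas phase. Against the geometry's own level, in electronic energy in the gas phase, the change from B3LYP-D3(BJ)/def2-SVP to B3LYP-D3(BJ)/6-31G(d)//B3LYP-D3(BJ)/def2-SVP moves the barrier, counted from the separated molecules, by 0.6 kcal/mol, which counts as about the same.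

And at the third level? Here the step has a barrier of 6.1 kcal/mol in electronic energy above the separated molecules at PBE0-D3(BJ)/def2-SVP//B3LYP-D3(BJ)/def2-SVP in the gas phase, and its other number is a -39.4 kcal/mol reaction energy in electronic energy between the separate, relaxed molecules of the two sides at PBE0-D3(BJ)/def2-SVP//B3LYP-D3(BJ)/def2-SVP in the gas phase. As for the shift, in electronic energy in the gas phase, the change from B3LYP-D3(BJ)/def2-SVP to PBE0-D3(BJ)/def2-SVP//B3LYP-D3(BJ)/def2-SVP lowers the barrier, counted from the separated molecules, by 1.2 kcal/mol.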